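A: The forecaster had the structures, the bonds that change, the level, the medium and the question asked. It had no number of the calculation.

B: Which step was it looking at?

A: As drawn, the reaction is `[CH:8](/C(c1cc2c(OC(C)(C2)C)c(Cl)c1)=O)=[CH:7]\C(=O)O.[CH:1]1C[CH:3]=[CH:9][CH:6]=1>>[C@@H:7]1([C@@H:3]2C[C@@H:1]([CH:6]=[CH:9]2)[C@@H:8]1C(c1cc2CC(Oc2c(c1)Cl)(C)C)=O)C(=O)O`.

B: What kind of step is that?

A: This is a Diels-Alder reaction.

B: What can be read off the drawing?

A: C8 carries the ketone group and C7 the acid group, and C8 and C7 share a double bond in the substrate. The cyclopentadiene is a ring of five carbons with double bonds at C1-C6 and C9-C3. Two bonds form, C8-C1 and C7-C3. C8-C7, C1-C6 and C9-C3 each drop to a single bond, and C6-C9 turns into a double bond. In the product the methylene carbon of the cyclopentadiene bridges C3 and C1.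

B: How did the forecaster reason toward a barrier?

A: It reasoned that the ketone and the acid should jointly lower the acceptor orbital of the alkene. That should put the barrier well below that of a simple acrylate. It expected less activation from the trans arrangement than a rigid cyclic anhydride would give. The forecaster reasoned that the partners would lose some contact at the transition state, and that this would add to the barrier.

B: And the two forming bonds?

A: The forecaster judged the ketone a stronger acceptor than the acid. It reasoned that the largest acceptor-orbital coefficient should sit on C7, the carbon beta to the ketone. It expected C7-C3 to be the shorter forming bond at the transition state and C8-C1 the longer one. The forecaster expected that difference to be limited, because the acid should oppose the polarisation by the ketone.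

B: What stands behind the numbers on the other side?

A: Energies and coordinates were produced by OrbMol v2 (a neural network potential). The potential imitates ωB97M-V/def2-TZVPD. Geometries and energies both carry a correction from a small network trained on similar steps at the potential's target DFT level. The measure is gas-phase electronic energy, from the complex of both partners.

B: How high does the barrier lie?

A: The step has an activation barrier of 13.6 kcal/mol. The blind guess of 14.0 kcal/mol for the barrier lies 0.4 kcal/mol over the calculated value. Only one starting conformer and arrangement of the partners was followed.

B: And the product side?

A: There the calculation returns a reaction energy that comes to -25.2 kcal/mol, from the first minimum to the last.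

B: Now the transition state. How far have the bonds changed?

A: GFN2-xTB yielded both the charges and the Wiberg bond orders. The two forming bonds stand at a bond order of 0.31 for C8-C1 at the saddle point and a bond order of 0.32 for C7-C3. The alkene bond of the substrate shows a bond order of 1.42 for C8-C7. For the diene carbons the structure has a bond order of 1.45 for C1-C6, a bond order of 1.42 for C6-C9 and a bond order of 1.44 for C9-C3.

B: What are the distances?

A: The saddle point has C8-C1 measuring 2.21 Å in the transition structure. The forecast of 2.38 Å for C8-C1 is 0.17 Å longer than the calculated value.

B: And the other forming bond?

A: For this bond the saddle point has C7-C3 at 2.20 Å at the saddle. The forecast of 2.10 Å for C7-C3 is 0.10 Å shorter than the calculated value. The carbonyl group on the alkene lies under the diene (endo), and the other approach is not told here.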